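`Brc1ccc([C:8]([S:3][CH2:2][CH:1]=[CH2:9])=[CH2:5])cc1>>Brc1ccc([C:8](=[S:3])[CH2:5][CH2:9][CH:1]=[CH2:2])cc1`

`CC(C)(C)[C:8]([S:3][CH2:2][CH:1]=[CH2:9])=[CH2:5]>>CC(C)(C)[C:8](=[S:3])[CH2:5][CH2:9][CH:1]=[CH2:2]`

The two reactions shown share their class: either one, taken from left to right as drawn, is a Claisen-type [3,3]-sigmatropic rearrangement of an allyl vinyl or allyl aryl ether, sulfide or amine.

The single change between the two structures is the group on C8: a 4-bromophenyl ring in the 4-bromophenyl member, a tert-butyl group in the tert-butyl member. On the left-hand side of each reaction stands a sulfide. S3 links C8, which carries a double bond to the methylene end C5, to the allyl chain, whose carbons are C2, C1 and C9, with the double bond between C1 and C9. On the right-hand side stands a thioketone. C8 is double-bonded to S3 and single-bonded to C5; C5 is joined to C9, C9 to C1, and the open chain ends in a double bond between C1 and C2. In both reactions the new bond is C5-C9, and S3-C2 is lost. C8-S3 and C2-C1 each rise to a double bond; C5-C8 and C1-C9 each drop to a single bond. The changed group sits on C8 on both sides, directly on an atom whose bonds change. The bromine of the 4-bromophenyl member stands on the ring carbon opposite the one bonded to C8.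

Right-hand side less left-hand side, taken between the reactant and the product, each at its lowest located minimum: that is either member's reaction energy; the reaction energies compared are electronic ones, for the gas phase; the four numbers rest on the structures optimised at B3LYP-D3(BJ)/def2-SVP; lower means more negative or less positive, and a lower member is named only where the two differ by more than 1.0 kcal/mol.

The 4-bromophenyl member has a reaction energy of -5.1 kcal/mol at B3LYP-D3(BJ)/def2-SVP, the tert-butyl member one of -6.1 kcal/mol; the two differ by 1.0 kcal/mol: too close to call.

At ωB97M-V/def2-TZVP, -2.3 kcal/mol is computed as the reaction energy of the 4-bromophenyl member, -4.3 kcal/mol as that of the tert-butyl member: a difference of 2.0 kcal/mol, and the tert-butyl member lies lower.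

On paper, the tert-butyl member's reaction forwards and the 4-bromophenyl member's backwards add up to an exchange, whose energy is the tert-butyl member's reaction energy less the 4-bromophenyl member's.

Between B3LYP-D3(BJ)/def2-SVP and ωB97M-V/def2-TZVP the shifts in reaction energy are +2.8 kcal/mol for the 4-bromophenyl member, +1.8 kcal/mol for the tert-butyl member; with its sign, the difference is -1.0 kcal/mol before and -2.0 kcal/mol after the change, 1.0 kcal/mol apart.

From 1,490 reactions of this class 1,459 pairs were formed and counted: this change of level shifts a reaction energy by 1.1 kcal/mol and the difference within a pair by 0.7 kcal/mol, median sizes; in eight pairs out of ten the difference changes by at most 1.5 kcal/mol; 1,071 pairs can be ranked at B3LYP-D3(BJ)/def2-SVP, and at ωB97M-V/def2-TZVP the ranking is unchanged in 929, reversed in 1 and lost, as too close, in 141; this pair is one of the pairs counted for the class.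

For a pair of the class that was not counted, estimate the difference at ωB97M-V/def2-TZVP by the one at B3LYP-D3(BJ)/def2-SVP; eight times out of ten the two lie within 1.5 kcal/mol; of the 1,071 ranked pairs the ranking survives in 929; for a single reaction energy the median shift is 1.1 kcal/mol: above a difference's 0.7 kcal/mol, yet under twice that; the accuracy of either level is not what these counts test.

The rule, applied to this pair, misses by 1.0 kcal/mol, within the 1.5 kcal/mol allowed; at B3LYP-D3(BJ)/def2-SVP no lower member can be named, while at ωB97M-V/def2-TZVP the tert-butyl member lies lower.

How often such an estimate holds was counted on some computed cases of the class; for further cases it may hold less often.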